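`CC(C)(C1CCC1)[C:1]1([Cl:5])[N:2]=[N:6]1`

C1 carries a chlorine, Cl5, and next to it a quaternary carbon with two methyl groups and a cyclobutyl ring on it. C1 is also the carbon of a three-membered ring closed by two nitrogens, N2 and N6, which are joined to each other by a double bond. The step as drawn runs `CC(C)(C1CCC1)[C:1]1([Cl:5])[N:2]=[N:6]1>>CC(C)(C1CCC1)[C:1][Cl:5].[N:2]#[N:6]`. The step drawn here, read from left to right, is a loss of dinitrogen from a diazirine to a carbene. C1-N2 and C1-N6 both break. N2-N6, drawn double in the ring, ends as the triple bond of dinitrogen. What stays behind is C1 with two neighbours, the chlorine and that quaternary carbon.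

The saddle point and the minima on both sides were optimised at B3LYP-D3(BJ)/def2-SVP in gas phase, and every other level here is a single point on those geometries. How high is the barrier to losing the nitrogen, and what number does each level put on it? And what does the whole step cost, from the ring to the separated products? Unless the sentence names something else, read every energy as electronic energy at B3LYP-D3(BJ)/def2-SVP in the gas phase and every barrier as measured from the reactant at its lowest located minimum.

Start at the level of the geometries themselves, where the calculation finds a barrier that comes to 35.6 kcal/mol in electronic energy above the reactant at its lowest located minimum at B3LYP-D3(BJ)/def2-SVP in the gas phase. A change of basis set alone brings a barrier that comes to 33.6 kcal/mol in electronic energy above the reactant at its lowest located minimum at B3LYP-D3(BJ)/6-31G(d)//B3LYP-D3(BJ)/def2-SVP in the gas phase. The next functional, on the basis set of the geometries, yields a barrier that comes to 42.1 kcal/mol in electronic energy above the reactant at its lowest located minimum at PBE0-D3(BJ)/def2-SVP//B3LYP-D3(BJ)/def2-SVP in the gas phase. A third functional, again on that basis set, gives a barrier that comes to 43.0 kcal/mol in electronic energy above the reactant at its lowest located minimum at ωB97X-D/def2-SVP//B3LYP-D3(BJ)/def2-SVP in the gas phase. That third functional with a different basis set returns a barrier that comes to 39.0 kcal/mol in electronic energy above the reactant at its lowest located minimum at ωB97X-D/6-311+G(d,p)//B3LYP-D3(BJ)/def2-SVP in the gas phase. The remaining level, a fourth functional with its own basis set, arrives at a barrier that comes to 38.0 kcal/mol in electronic energy above the reactant at its lowest located minimum at M06-2X/def2-TZVP//B3LYP-D3(BJ)/def2-SVP in the gas phase.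

Now the products, with the carbene and dinitrogen apart from each other. Taken in the same order, the first entry is a 15.1 kcal/mol reaction energy in electronic energy between the separate, relaxed molecules of the two sides at B3LYP-D3(BJ)/def2-SVP in the gas phase. The change of basis set brings a 15.4 kcal/mol reaction energy in electronic energy between the separate, relaxed molecules of the two sides at B3LYP-D3(BJ)/6-31G(d)//B3LYP-D3(BJ)/def2-SVP in the gas phase. The next functional yields a 23.8 kcal/mol reaction energy in electronic energy between the separate, relaxed molecules of the two sides at PBE0-D3(BJ)/def2-SVP//B3LYP-D3(BJ)/def2-SVP in the gas phase. The third gives an 18.6 kcal/mol reaction energy in electronic energy between the separate, relaxed molecules of the two sides at ωB97X-D/def2-SVP//B3LYP-D3(BJ)/def2-SVP in the gas phase, and with its other basis set it returns a 12.9 kcal/mol reaction energy in electronic energy between the separate, relaxed molecules of the two sides at ωB97X-D/6-311+G(d,p)//B3LYP-D3(BJ)/def2-SVP in the gas phase. The fourth arrives at an 11.2 kcal/mol reaction energy in electronic energy between the separate, relaxed molecules of the two sides at M06-2X/def2-TZVP//B3LYP-D3(BJ)/def2-SVP in the gas phase.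

What remains is each barrier set against the level of the geometries, in that order once more. Beginning with the basis set change, from B3LYP-D3(BJ)/def2-SVP to B3LYP-D3(BJ)/6-31G(d)//B3LYP-D3(BJ)/def2-SVP the barrier, counted from the reactant at its lowest located minimum, falls by 2.0 kcal/mol; both barriers are in electronic energy in the gas phase. Next, from B3LYP-D3(BJ)/def2-SVP to PBE0-D3(BJ)/def2-SVP//B3LYP-D3(BJ)/def2-SVP the barrier, counted from the reactant at its lowest located minimum, rises by 6.5 kcal/mol; both barriers are in electronic energy in the gas phase. For the third functional, from B3LYP-D3(BJ)/def2-SVP to ωB97X-D/def2-SVP//B3LYP-D3(BJ)/def2-SVP the barrier, counted from the reactant at its lowest located minimum, rises by 7.4 kcal/mol; both barriers are in electronic energy in the gas phase. With its other basis set, from B3LYP-D3(BJ)/def2-SVP to ωB97X-D/6-311+G(d,p)//B3LYP-D3(BJ)/def2-SVP the barrier, counted from the reactant at its lowest located minimum, rises by 3.4 kcal/mol; both barriers are in electronic energy in the gas phase. Finally, from B3LYP-D3(BJ)/def2-SVP to M06-2X/def2-TZVP//B3LYP-D3(BJ)/def2-SVP the barrier, counted from the reactant at its lowest located minimum, rises by 2.4 kcal/mol; both barriers are in electronic energy in the gas phase.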